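Let me look at what is drawn. In `[H]/[N:4]=[NH+:7]/[NH:6][CH2-:2]`, H7 sits on N7, which has a positive formal charge. N7 is doubly bonded to N4, and N4 carries a hydrogen of its own. Next to N7 stands N6, with H6 on it and the methylene end C2, which has a negative formal charge. In `[H]/[O+]=[C:5](/C)[O-:9]`, C5 carries a methyl group and O9, which has a negative formal charge. C5 is also doubly bonded to an oxygen that bears a hydrogen and a positive formal charge.

Now the other side. In `C[CH:5](O)[OH:9]`, the former H7 sits on C5 and the former H6 on O9. C5-H7 and O9-H6 form. H7-N7 and H6-N6 break. The double bond from C5 to the positively charged oxygen drops to a single bond, while C2-N6 rises to a double bond, and that leaves `[H]/[N:4]=[N:7]/[N:6]=[CH2:2]`. I treat all of this as one step with one saddle point.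

I fix the geometries now. The saddle point and the minima on both sides are optimised at B3LYP-D3(BJ)/def2-SVP. Every other level is a single point on those geometries. How high is the barrier at each level? What does each move away from the geometry's own level do to it? And what does the whole step release or cost at each level?

I set the convention before any number: energies are given in electronic energy at B3LYP-D3(BJ)/def2-SVP in the gas phase, unless something else is named, and a barrier is counted from the separated molecules.

I take the shifts in turn. I begin with the level that shares the geometry's basis set. Set against B3LYP-D3(BJ)/def2-SVP, B3LYP/def2-SVP//B3LYP-D3(BJ)/def2-SVP raises the barrier, counted from the separated molecules, by 4.1 kcal/mol, both in electronic energy in the gas phase. Now I change the functional and the basis set at once. Set against B3LYP-D3(BJ)/def2-SVP, M06-2X/def2-TZVP//B3LYP-D3(BJ)/def2-SVP raises the barrier, counted from the separated molecules, by 9.4 kcal/mol, both in electronic energy in the gas phase. The last level keeps that new basis set and changes the functional again. Set against B3LYP-D3(BJ)/def2-SVP, ωB97M-V/def2-TZVP//B3LYP-D3(BJ)/def2-SVP raises the barrier, counted from the separated molecules, by 11.1 kcal/mol, both in electronic energy in the gas phase.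

Now the barriers themselves, in the same order, with the geometry's own level at the head. On the geometries optimised at B3LYP-D3(BJ)/def2-SVP, the saddle point's and those of the minima on both sides, the barrier in electronic energy above the separated molecules in the gas phase comes to 14.7 kcal/mol at B3LYP-D3(BJ)/def2-SVP, 18.8 kcal/mol at B3LYP/def2-SVP, 24.1 kcal/mol at M06-2X/def2-TZVP and 25.8 kcal/mol at ωB97M-V/def2-TZVP.

That leaves the energy of the whole step, from the molecules on the left to those on the right. The calculation puts it at a reaction energy of -21.4 kcal/mol in electronic energy between the separate, relaxed molecules of the two sides at B3LYP-D3(BJ)/def2-SVP in the gas phase. Next comes a reaction energy of -21.5 kcal/mol in electronic energy between the separate, relaxed molecules of the two sides at B3LYP/def2-SVP//B3LYP-D3(BJ)/def2-SVP in the gas phase. Then I have a reaction energy of -29.3 kcal/mol in electronic energy between the separate, relaxed molecules of the two sides at M06-2X/def2-TZVP//B3LYP-D3(BJ)/def2-SVP in the gas phase. I close with a reaction energy of -29.8 kcal/mol in electronic energy between the separate, relaxed molecules of the two sides at ωB97M-V/def2-TZVP//B3LYP-D3(BJ)/def2-SVP in the gas phase.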